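Student: In `C[C@H:3](/[C:8](N)=[NH+:4]\[CH2-:7])[CH2:1]O>>C/[CH:3]=[C:8](\N)[NH:4][CH2:7][CH2:1]O`, how does the hydroxymethyl carbon get from one carbon atom to another, and what does the path in between look like?

Tutor: Let us start with what the drawn structures show. In the reactant `C[C@H:3](/[C:8](N)=[NH+:4]\[CH2-:7])[CH2:1]O`, C3 is a carbon that carries a methyl group, one hydrogen, the hydroxymethyl carbon C1 and the amidinium carbon C8. C8 in turn bears an amino group and is doubly bonded to N4. N4 has a hydrogen and a formal positive charge, and next to it sits C7, a methylene carbon with a formal negative charge. C1 itself holds the hydroxyl group and two hydrogens.

Now the product `C/[CH:3]=[C:8](\N)[NH:4][CH2:7][CH2:1]O`. Here C1 is attached to C7, and C3 has become one end of a carbon-carbon double bond to C8. N4 is neutral and singly bonded on both sides. Reading the two drawings against each other, C1-C7 forms and C1-C3 breaks, while C8-C3 rises to a double bond. The hydroxymethyl group therefore travels from C3 across to C7, and the formal charges of the reactant are gone in the product.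

That leaves several questions open. How high is the barrier? Where on the path does the transition state lie? How do the lengths of the two bonds at C1 stand on either side of it?

Two conventions come before any number. For the energies, what follows is electronic energy at B3LYP-D3(BJ)/def2-SVP in the gas phase wherever nothing else is named, with each barrier counted from the minimum at the reactant end of the path. For the bonds, bond orders are Wiberg bond orders in the IAO basis.

Look at C1 on the reactant side of the path and ask how it stands between its old partner C3 and its new partner C7. In the calculation, 24% into the stretch of the path in which the bonds change, the electronic energy at B3LYP-D3(BJ)/def2-SVP in the gas phase stands at 39.5 kcal/mol above the minimum at the reactant end of the path; C1-C7 is 2.65 Å long (bond order 0.18), C1-C3 is 2.07 Å long (0.66).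

Next, where is the top? As computed, the transition state comes at 39% of the stretch of the path in which the bonds change, and judged by how far the bond changes have come, the transition state is central. The climb to that point is a barrier in electronic energy above the minimum at the reactant end of the path at B3LYP-D3(BJ)/def2-SVP in the gas phase that comes to 44.8 kcal/mol. A single-point energy on the same geometries gives a barrier in electronic energy above the minimum at the reactant end of the path at ωB97M-V/def2-TZVP//B3LYP-D3(BJ)/def2-SVP in the gas phase that comes to 46.5 kcal/mol.

You may ask whether there is a resting place anywhere along the way. On that, the path runs in one stage.

As for the pace of each of the two bonds, C1-C3 reaches half of its change at 36% of the stretch of the path in which the bonds change, and C1-C7 reaches half of its change at 49% of that stretch.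

Finally, go past the top toward the product and look at C1 once again, with the same two distances in mind. There, 74% into the stretch of the path in which the bonds change, the electronic energy at B3LYP-D3(BJ)/def2-SVP in the gas phase stands at 20.2 kcal/mol above the minimum at the reactant end of the path; C1-C7 is 2.13 Å long (bond order 0.76), C1-C3 is 2.57 Å long (0.07).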